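`[BH3-:5][NH3+:1].C/[N:6]=[CH:2]/c1ccc(Cl)cc1`

Read as drawn, both reactions pair the hydrogen source `[BH3-:5][NH3+:1]` with an imine that carries a methyl group on N6: `C/[N:6]=[CH:2]/c1ccc(Cl)cc1` in one member and `C/[CH:2]=[N:6]/C` in the other. The group on C2 is what varies, a 4-chlorophenyl ring in one member and a methyl group in the other. C2 is itself a reacting atom: H5 moves from B5 to C2, H1 moves from N1 to N6, and C2-N6 drops to a single bond. The varied group sits directly on an atom that gains a bond, and the ring is joined straight to the imine double bond.

From these structures the forecaster reasoned that the ring would pull electron density out of the carbon-nitrogen double bond and leave C2 readier to take up H5. The forecaster argued that conjugation with the ring would weaken that double bond in the reactant and ease its distortion. The forecaster assumed that the methyl group would donate weakly and offer no such help. The forecaster judged that these effects would outweigh the ground-state stabilisation from the ring. The forecaster concluded that the 4-chlorophenyl member would have the lower barrier, and it guessed at a definite gap between the two.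

Energies are given in electronic energy at ωB97M-V/def2-TZVP//B3LYP-D3(BJ)/def2-SVP in the gas phase, unless something else is named, and a barrier is counted from the separated molecules. As to the order of the two members, the blind forecast that the 4-chlorophenyl member would have the lower barrier does not hold: the barrier in electronic energy above the separated molecules at ωB97M-V/def2-TZVP//B3LYP-D3(BJ)/def2-SVP in the gas phase for the methyl member, 12.7 kcal/mol, is lower than that for the 4-chlorophenyl member, 14.1 kcal/mol. The blind forecast of 2.5 kcal/mol for the gap by which the 4-chlorophenyl member would lie below the other, both barriers taken in electronic energy above the separated molecules at ωB97M-V/def2-TZVP//B3LYP-D3(BJ)/def2-SVP in the gas phase, came out 3.9 kcal/mol too large. In the calculation, the barrier in electronic energy above the separated molecules at ωB97M-V/def2-TZVP//B3LYP-D3(BJ)/def2-SVP in the gas phase of the 4-chlorophenyl member lies 1.4 kcal/mol above that of the methyl member.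

Next come the two transition states, bond by bond. By bond order is meant the Wiberg bond order in the IAO basis, by charge the IAO charge, at B3LYP-D3(BJ)/def2-SVP. The varied group stands on C2. The pair to ask about next is B5-H5 and H5-C2, the bonds that hand H5 over to that carbon. At the transition state of the methyl member, B5-H5 and H5-C2 are about equally far along. The second hydrogen, H1, travels from N1 to N6, the atom that stays bonded to C2. H1-N1 and H1-N6 are about equally far along at the transition state of the methyl member, and at the transition state of the 4-chlorophenyl member, H1-N1 and H1-N6 are about equally far along. Placed on the path as a whole, the transition state is early in both members. Beyond the individual bonds, the two members are about the same in the mean share of their change in bond order that the four forming and breaking bonds have made, the charge on H1, the charge on N1, the charge on B5, the charge on H5, the charge on C2, the charge on N6 and the synchronicity, all at the transition state.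

The step ends with `BN` on one side and, on the other, `CNCc1ccc(Cl)cc1` or `CCNC`. For that end point, the reaction energy in electronic energy between the separate, relaxed molecules of the two sides at ωB97M-V/def2-TZVP//B3LYP-D3(BJ)/def2-SVP in the gas phase for the methyl member, -26.8 kcal/mol, is lower than that for the 4-chlorophenyl member, -25.3 kcal/mol. How far the difference in barrier hangs on the level is left to the reader: the barrier in electronic energy above the separated molecules at B3LYP-D3(BJ)/def2-SVP in the gas phase for the methyl member, 5.2 kcal/mol, is lower than that for the 4-chlorophenyl member, 7.1 kcal/mol.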